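Start with what hangs where in `C[C@@H:7]([OH:9])[C@H:4](N)[C:3](O)(O)O`. C7 carries a methyl group and the hydroxyl oxygen O9. Its neighbour C4 carries an amino group, and C3, attached to C4, carries three hydroxyl groups. The product is `C[C@H:7]([C:3](O)(O)O)[C@@H:4](N)[OH:9]`: C3 now sits on C7, and O9 sits on C4 next to the amino group. So the trihydroxymethyl carbon and the hydroxyl oxygen trade places across the C4-C7 bond, which stays in place. Bookkeeping: C3-C7 and C4-O9 form, C3-C4 and C7-O9 break. The reacting atoms C3, C4, C7 and O9 make a ring of four atoms at the transition state.

What should the structures alone suggest? The forecaster reasoned that the amino group would spread positive charge from C4 onto nitrogen. It concluded that C4 would need no early arrival of O9, so the forming C4-O9 bond should stay long. The forecaster thought that C7, with only a methyl group, would bear charge poorly and would hold O9 until C3 came close. It judged the migration of C3 to be geometrically demanding, so it expected the carbon shift to lag and the oxygen bridge to be the more advanced part. O9 should then sit asymmetrically, with C7-O9 the shorter contact and further along than C4-O9. The forecaster reasoned that breaking two bonds in a four-centre array would be costly, that the amino group would lower the barrier and that the trihydroxymethyl migrant would raise it.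

Now the saddle point itself. By bond order is meant the Wiberg bond order in the IAO basis, by charge the IAO charge. The optimised structure has 2.25 Å for C3-C7 and 2.23 Å for C4-O9 and 2.34 Å for C3-C4 and 2.09 Å for C7-O9 at the transition state. The forecast of 1.85 Å for C7-O9 was 0.24 Å too short. For the new contact of O9, the forecast of 2.05 Å for C4-O9 was 0.18 Å too short.

How far has each bond come? C7-O9 stands at 73% of its change in bond order, and C4-O9 stands at 18% of its change in bond order. The blind forecast that C7-O9 would be further along than C4-O9 at the transition state holds: C7-O9 is further along than C4-O9 at the transition state. On the carbon side, C3-C4 stands at 77% of its change in bond order at the transition state, and C3-C7 stands at 30% of its change in bond order. By these bond orders, the forecast that the carbon shift would lag behind the oxygen bridge does not hold. As to the sequence, along the path C3-C4 changes before C3-C7, and along the path C7-O9 changes before C4-O9. On average the four forming and breaking bonds stand at 50% of their change in bond order at the transition state, and the transition state is central. The path has a single stage.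

What does O9 carry on the way up? In the calculation it has a charge of -0.54 e on O9 at the reactant end of the path and a charge of -0.80 e on O9 at the transition state.

Then the height of the climb. The level is B3LYP-D3(BJ)/def2-SVP in the gas phase and the energies are given in electronic energy, unless something else is named; a barrier is counted from the minimum at the reactant end of the path. The calculation gives a barrier of 99.2 kcal/mol in electronic energy above the minimum at the reactant end of the path at B3LYP-D3(BJ)/def2-SVP in the gas phase. The blind forecast of 47.0 kcal/mol for the barrier in electronic energy above the minimum at the reactant end of the path at B3LYP-D3(BJ)/def2-SVP in the gas phase was 52.2 kcal/mol too low. The step closes with a reaction energy in electronic energy between the minima at the two ends of the path at B3LYP-D3(BJ)/def2-SVP in the gas phase that comes to -6.0 kcal/mol.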